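`C[N-:6][N+:3]#[C:7]C(F)(F)F.CC(=O)OC[C:9]#[C:8]C`

The bonds C7-C8 and N6-C9 have to be made in `C[N-:6][N+:3]#[C:7]C(F)(F)F.CC(=O)OC[C:9]#[C:8]C>>CC(=O)OC[c:9]1[n:6](C)[n:3][c:7](C(F)(F)F)[c:8]1C`: what does the step do at each reacting atom, and what barrier does the calculation give for it?

The step drawn here, read from left to right, is a 1,3-dipolar cycloaddition of a nitrile imine to an alkyne.

The nitrile imine `C[N-:6][N+:3]#[C:7]C(F)(F)F` is a chain of three reacting atoms, N6, N3 and C7. N6 carries a methyl group and a formal negative charge, N3 carries a formal positive charge, and C7, joined to N3 by a triple bond, carries a trifluoromethyl group. The alkyne `C[C:8]#[C:9]COC(C)=O` is an acetate ester with a triple bond between C8 and C9. C8 carries a methyl group, and C9 carries the methylene group that links it to the ester oxygen. The new bond C7-C8 joins the carbon with the trifluoromethyl group to the carbon with the methyl group, and the new bond N6-C9 joins the methylated nitrogen to the carbon with the methylene group. No bond breaks completely as drawn. The triple bond C7-N3 drops to a double bond, and the triple bond C8-C9 drops to a double bond. The product `CC(=O)OC[c:9]1[c:8](C)[c:7](C(F)(F)F)[n:3][n:6]1C` is a neutral pyrazole whose five-membered ring is new, with the trifluoromethyl group on C7, methyl groups on N6 and C8, and the ester-bearing methylene group on C9.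

On geometries from B3LYP-D3(BJ)/def2-SVP throughout: electronic energies in the gas phase, with barriers from the separated molecules. The barrier of this step: 10.5 kcal/mol at B3LYP/def2-SVP; 2.0 kcal/mol at B3LYP-D3(BJ)/def2-SVP; the move, -8.5 kcal/mol. Among the 112 steps of its class computed alike the median move is -6.0 kcal/mol; between -7.6 kcal/mol and -4.8 kcal/mol lie eight of ten: this step lies under the lower end of that span. For a next step of this class computed alike, add the class's median to its barrier at B3LYP/def2-SVP and allow 1.6 kcal/mol either way for the barrier at B3LYP-D3(BJ)/def2-SVP: the sum lay that near in eight of ten or more of the steps counted. Two distances for this step: 8.5 kcal/mol between its barriers at B3LYP/def2-SVP and at B3LYP-D3(BJ)/def2-SVP as they stand, 2.5 kcal/mol once the median is added (4.5 kcal/mol): the latter is outside the allowance. The 112 steps counted do not include this step.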